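Start with what stays put: every bond survives this step, every ring keeps its atoms, and the first drawing and the last are one and the same. You have two molecules in front of you, case A, `c1(cn2c([N+]([O-])=O)c([n:5][c:4]2[c:1](-[c:3]2[cH:2]ccc[c:8]2CO)[cH:6]1)CS(=O)(c1ccccc1)=O)Cl`, and case B, `Cn1c(cnc1)[C@H](O[CH2:18][c:16]1[c:10]([cH:17]c(C#N)cc1)-[c:11]1[cH:14]ccc2ccc[n:13][c:9]21)c1ccc(cc1)C#N`. In each the step is the passage of two joined aromatic rings through a common plane. Both axes join a benzene ring to a fused aromatic pair of rings, and in both the fusion carbon beside the axis is bonded to a ring nitrogen. The neural network potential OrbMol v2 provided both geometries and energies. Now for the differences at the moving part. In case A the ring at the axis is six-membered and shares an edge with a five-membered ring, with a nitrogen at the fusion; in case B two six-membered rings share an edge, with carbons at the fusion. The arm on the benzene ring ends in a hydroxyl group in case A; in case B it runs through an ether oxygen to a carbon bearing two further rings.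

Take case A first. Which atoms guard the axis? Next to the axis of case A, C8 bears a methylene carbon, C2 bears a hydrogen, C4 belongs to a fused ring and C6 bears a hydrogen. In the flat form of case A C4 lines up with C2, and C6 with C8. How far do the rings swing? In the form it leaves the angle between the two ring planes of case A is about 75°, at the transition state 3°, in the form it reaches about 55°. Where C4 of case A passes C2, N5···H2 closes to 2.00 Å at the saddle. What does the passage cost you? Energies are gas-phase electronic energy, counted from the starting form. The step takes a climb of 8.7 kcal/mol to the saddle point for case A. Each barrier comes from one starting conformer only. And the far side? End minus start of case A comes to 0.1 kcal/mol, and the two count as level. The potential approximates ωB97M-V in def2-TZVPD.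

Now move to the second drawing. Which atoms guard this axis? Next to the axis of case B, C17 bears a hydrogen, C16 bears a methylene carbon, C14 bears a hydrogen and C9 belongs to a fused ring. Going through the plane brings C16 of case B past C14 and C17 past C9. How far do these rings swing? The angle between the two ring planes of case B goes from about 60° in the form it leaves to 4° in the transition state and to about 70° in the form it reaches. At the saddle point the dihedral angle C16-C10-C11-C9 of case B comes to -176°. What meets what at the top? On the edge where C16 of case B faces C14, the closest contact at the transition state is H18···H14 at 1.83 Å. Where C17 of case B passes C9, H17···N13 closes to 1.95 Å in the transition structure. And the axis bond itself? C10-C11 of case B moves from 1.49 Å through 1.52 Å at the saddle point to 1.49 Å. In the form it leaves the angle C17-C10-C11 of case B is 118°, at the transition state 119°, in the form it reaches 120°. The passage here demands a barrier of 15.8 kcal/mol for case B. And the far side? Counted from the start, the final form of case B is 1.3 kcal/mol higher, and that leaves a return barrier of case B of 14.5 kcal/mol. One way over the top was found for each molecule, and others may exist.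

Which molecule climbs further? Case B has the higher barrier, 7.1 kcal/mol above that of case A. Look again at the drawings before you read that gap: case A carries a nitro group, a chlorine and a phenyl sulfone, while case B carries two nitriles and a methylimidazole. These are different molecules, so a gap in barrier need not come from the axis alone.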